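`N[C@H:9]([OH:6])/[CH:2]=[N:7]\O`

Which bonds between C9, N7, C2 and O6 have to be made and broken in `N[C@H:9]([OH:6])/[CH:2]=[N:7]\O>>N[C@H:9]1[N:7](O)[C@@H:2]1[OH:6]`, and how high is the barrier of this step? A class here gathers steps in which the same bonds change; in this step a carbon-nitrogen bond forms, a carbon-oxygen bond forms, a carbon-oxygen bond breaks and a carbon-nitrogen double bond becomes a single bond; its fellow members are steps that start from one molecule, from a public data set, recomputed here. For the class it counts which bonds change and which of them share an atom, nothing else in the molecule; no member has more than 9 non-hydrogen atoms. The reactant is an open-chain oxime without formal charges. C2 carries one hydrogen and is double-bonded to N7, and N7 bears a hydroxyl group. C9, the stereocentre attached to C2, carries one hydrogen, an amino group and the hydroxyl oxygen O6. The four reacting atoms lie in this one molecule as the chain O6, C9, C2, N7. N7 stands two bonds from C9, and O6 stands two bonds from C2. Each new bond therefore joins atoms that share a neighbour in the reactant. The new bond C9-N7 forms, closing the chain onto C9. The new bond C2-O6 forms and C9-O6 breaks, which carries the hydroxyl group from C9 over to C2. C2-N7 drops to a single bond. At the saddle point the reacting atoms form a ring of four atoms. The product, an isomer of the reactant, is an aziridine with a three-membered ring of C2, C9 and N7: C2 now bears O6 and one hydrogen, C9 bears the amino group and one hydrogen, and N7 is a ring nitrogen with a hydroxyl group. Gas phase, electronic energies, barriers from the minimum at the reactant end of the path; the geometries come from B3LYP-D3(BJ)/def2-SVP. This step's barrier reads 65.1 kcal/mol at M06-2X/def2-TZVP and 62.5 kcal/mol at ωB97M-V/def2-TZVP, a move by -2.6 kcal/mol. The 74 steps of its class computed alike show -2.6 kcal/mol in the median for that change, eight of ten between -3.7 kcal/mol and -1.8 kcal/mol: this step lies inside that span. For a next step of this class computed alike: add the class's median to the barrier at M06-2X/def2-TZVP and allow for 1.1 kcal/mol: in eight of ten or more of these steps the sum lay that near the barrier at ωB97M-V/def2-TZVP. Left as it stands, this step's 65.1 kcal/mol at M06-2X/def2-TZVP lies 2.6 kcal/mol from its barrier at ωB97M-V/def2-TZVP; once the median is added the distance is 0.0 kcal/mol (the sum: 62.5 kcal/mol): within the allowance. This step is itself among the 74 steps counted.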